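I start with the drawing, `C[CH2:4][OH:3].C[C:2](C)=[N:1]c1ccncc1>>C[CH:4]=[O:3].C[CH:2](C)[NH:1]c1ccncc1`. C2 carries two methyl groups. N1 carries a ring. C4 carries a methyl group, and O3 carries H3. That ring is the one change. In one member it is 4-pyridyl, as in `C[C:2](C)=[N:1]c1ccncc1`. In the other it is pentafluorophenyl, as in `C[C:2](C)=[N:1]c1c(F)c(F)c(F)c(F)c1F`. The change sits directly on N1, an atom that gains a bond. C2 is one bond away from N1.

What must happen? H4-C4 breaks and H4-C2 forms. O3-H3 breaks and H3-N1 forms. C4-O3 rises to a double bond. C2-N1 drops to a single bond. I commit to that reading of the drawing.

The forecaster reasoned that the hydride move from C4 to C2 would carry the larger share of the barrier. It reasoned that the five fluorines would make C2 a better hydride acceptor. The forecaster expected the poorer proton acceptor at N1 to work the other way with less force. It concluded that the pentafluorophenyl imine would have the lower barrier, and it guessed a figure for the gap.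

Energies now: the setting, unless another is named: electronic energy, ωB97M-V/def2-TZVP//B3LYP-D3(BJ)/def2-SVP, the gas phase, with a barrier measured from the separated molecules. On the direction of the change, the blind forecast that the pentafluorophenyl member would have the lower barrier does not hold: the barrier in electronic energy above the separated molecules at ωB97M-V/def2-TZVP//B3LYP-D3(BJ)/def2-SVP in the gas phase for the pentafluorophenyl member, 32.6 kcal/mol, is higher than that for the 4-pyridyl member, 29.8 kcal/mol. The blind forecast of 2.5 kcal/mol for the gap by which the pentafluorophenyl member would lie below the other, both barriers taken in electronic energy above the separated molecules at ωB97M-V/def2-TZVP//B3LYP-D3(BJ)/def2-SVP in the gas phase, came out 5.3 kcal/mol too large. Going from the 4-pyridyl group to the pentafluorophenyl group on N1, the barrier in electronic energy above the separated molecules at ωB97M-V/def2-TZVP//B3LYP-D3(BJ)/def2-SVP in the gas phase of the pentafluorophenyl member lies 2.8 kcal/mol above that of the 4-pyridyl member.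

Now I look at each transition state, one bond at a time. The group stands on N1. The next bond to ask about is H3-N1. Bond orders are Wiberg bond orders in the IAO basis, at B3LYP-D3(BJ)/def2-SVP. H3-N1 at the transition state of the 4-pyridyl member, 1.14 Å, is shorter than that bond at the transition state of the pentafluorophenyl member, 1.18 Å. The share of its change in bond order that H3-N1 has made at the transition state of the pentafluorophenyl member, 61%, is smaller than that at the transition state of the 4-pyridyl member, 68%.

I move to the other end of H3's journey, the bond to O3. O3-H3 at the transition state of the 4-pyridyl member, 1.38 Å, is longer than that bond at the transition state of the pentafluorophenyl member, 1.31 Å. The share of its change in bond order that O3-H3 has made at the transition state of the 4-pyridyl member, 68%, is larger than that at the transition state of the pentafluorophenyl member, 60%.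

Then I turn to H4, which travels from C4 to C2. H4-C2 at the transition state of the 4-pyridyl member, 1.52 Å, is longer than that bond at the transition state of the pentafluorophenyl member, 1.48 Å. The two members are about the same in the H4-C4 distance, the share of its change in bond order that H4-C2 has made and the share of its change in bond order that H4-C4 has made, all at the transition state.

Now the ranking inside each member, starting with the pyridine ring on N1. O3-H3 and H3-N1 are about equally far along at the transition state of the 4-pyridyl member, and at the transition state of the 4-pyridyl member, H4-C2 is less advanced than O3-H3. H4-C4 and H4-C2 are about equally far along at the transition state of the 4-pyridyl member.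

I do the same for the fluorinated ring. At the transition state of the pentafluorophenyl member, H3-N1 and O3-H3 are about equally far along, and at the transition state of the pentafluorophenyl member, O3-H3 is further along than H4-C2. H4-C4 and H4-C2 are about equally far along at the transition state of the pentafluorophenyl member.

Where on the path do these saddle points stand? The transition state is central in both members. And where does the step end? In the calculation, the reaction energy in electronic energy between the separate, relaxed molecules of the two sides at ωB97M-V/def2-TZVP//B3LYP-D3(BJ)/def2-SVP in the gas phase for the pentafluorophenyl member, -5.2 kcal/mol, is higher than that for the 4-pyridyl member, -7.2 kcal/mol.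

Does the O3-H3 distance at the transition state go along with the barrier here?

In this pair the lower barrier in electronic energy above the separated molecules at ωB97M-V/def2-TZVP//B3LYP-D3(BJ)/def2-SVP in the gas phase goes with the longer O3-H3 distance at the transition state.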